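Notes to self on this azide and alkyne pair. The azide `COC(=O)[N:9]=[N+:7]=[N-:6]` has the ester group on N9, and it stays unchanged across the pair. The difluoromethyl member, as drawn: `COC(=O)[N:9]=[N+:7]=[N-:6].FC(F)C[C:1]#[CH:8]>>COC(=O)[n:9]1[n:7][n:6][c:1](CC(F)F)[cH:8]1`. Its alkyne `[CH:8]#[C:1]CC(F)F` has a hydrogen on C8 and a methylene on C1, and that methylene bears the difluoromethyl group. The fluoro member uses the alkyne `[CH:8]#[C:1]CF`, with a hydrogen on C8 and a methylene on C1 that bears one fluorine. So the change sits on the methylene carbon next to C1, and no reacting atom carries it. N9-C8 and N6-C1 are the two bonds that form. Each product has a five-membered ring, here `COC(=O)n1cc(CC(F)F)nn1` and `COC(=O)n1cc(CF)nn1`.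

From the structures the forecaster reasoned that each group would act through the bonds alone. It reasoned that inductive withdrawal would weaken quickly with each intervening bond. The forecaster concluded that one fluorine on the methylene and two fluorines a bond farther out should have rather similar net effects on C1 and C8. The forecaster expected the distortion energy of both partners to be nearly unchanged. Only a very small interaction difference should remain in favour of the fluoro member; the forecaster judged the two barriers to be about the same.

For everything below, the level is ωB97M-V/def2-TZVP//B3LYP-D3(BJ)/def2-SVP in the gas phase, the energies are given in electronic energy and a barrier is counted from the separated molecules, unless something else is named. The blind forecast that the two barriers would come out about the same does not hold: the barrier in electronic energy above the separated molecules at ωB97M-V/def2-TZVP//B3LYP-D3(BJ)/def2-SVP in the gas phase for the difluoromethyl member, 20.8 kcal/mol, is higher than that for the fluoro member, 19.0 kcal/mol. On the size of the gap, the blind forecast of 0.4 kcal/mol for the gap between the two barriers in electronic energy above the separated molecules at ωB97M-V/def2-TZVP//B3LYP-D3(BJ)/def2-SVP in the gas phase came out 1.4 kcal/mol too small. In the calculation, the barrier in electronic energy above the separated molecules at ωB97M-V/def2-TZVP//B3LYP-D3(BJ)/def2-SVP in the gas phase of the fluoro member lies 1.8 kcal/mol below that of the difluoromethyl member.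

Now the transition states, where the charges are IAO charges and the bond orders are of Wiberg's kind, in the IAO basis, at B3LYP-D3(BJ)/def2-SVP. The transition state is early in both members. The changed group stands one atom from C1. The bond to ask about is N6-C1, with N9-C8 beside it. Look at the difluoromethyl member's pair of forming bonds: N9-C8 at the transition state of the difluoromethyl member, 2.18 Å, and N6-C1, 2.19 Å, are about the same, and N6-C1 and N9-C8 are about equally far along at the transition state of the difluoromethyl member. Over to the fluoro member: N9-C8 at the transition state of the fluoro member, 2.18 Å, and N6-C1, 2.19 Å, are about the same, and at the transition state of the fluoro member, N9-C8 and N6-C1 are about equally far along. Setting the members side by side, the two members are about the same in the N9-C8 distance, the N6-C1 distance, the charge on N9, the charge on N6, the charge on C8 and the charge on C1, all at the transition state.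

At the far end of the step, the reaction energy in electronic energy between the separate, relaxed molecules of the two sides at ωB97M-V/def2-TZVP//B3LYP-D3(BJ)/def2-SVP in the gas phase for the difluoromethyl member, -68.3 kcal/mol, and that for the fluoro member, -68.8 kcal/mol, are about the same. Last comes a second pair of barriers: the barrier in electronic energy above the separated molecules at B3LYP-D3(BJ)/def2-SVP in the gas phase for the difluoromethyl member, 13.6 kcal/mol, is higher than that for the fluoro member, 12.2 kcal/mol.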